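Here is my reaction, `Clc1ccccc1/[CH:9]=[CH:2]/[CH2:8][O:1][CH:4]=[CH2:6]>>Clc1ccccc1[C@H:9]([CH2:6][CH:4]=[O:1])[CH:2]=[CH2:8]`: which bonds have to change, and how high is the barrier?

Start with the two bonds that have to be made and broken: C6-C9 forms and O1-C8 breaks. To see how they relate, read the left side along its chain. The chlorophenyl ring carries C9, and C9 is double-bonded to C2. C2 is joined to the methylene carbon C8, C8 is joined to the oxygen O1, O1 is joined to C4, and C4 is double-bonded to the terminal carbon C6. That makes a chain of six atoms with a carbon-carbon double bond at each end. The ends of that chain, C6 and C9, are the atoms that join, and O1-C8, the bond that breaks, is the middle bond of the chain.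

The other four bonds change their order. C4-O1 rises to a double bond and C6-C4 drops to a single bond, so C4 becomes the carbon of an aldehyde group. C8-C2 rises to a double bond and C2-C9 drops to a single bond, so C2 and C8 become a vinyl group. Now read the right side. The ring is joined to C9, and C9 also carries C6, C2 and a hydrogen, which makes it a stereocentre as drawn. C6 leads on to C4, the aldehyde carbon with O1 on it, and C2 is double-bonded to C8. The chlorine stands on the ring carbon next to the one bearing C9, and its bond to the ring is untouched. All six bonds change in the same step. At the saddle point the reacting atoms form a ring of six atoms, in the shape of a chair.

Now for the height of that pass.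

Energies are electronic, at B3LYP-D3(BJ)/def2-SVP; the barrier is counted from the minimum at the reactant end of the path; each number in a solvent rests on single points at the gas-phase geometries and is set against the gas phase; 0.5 kcal/mol or less counts as about the same. For this rearrangement the calculation gives a barrier of 25.0 kcal/mol in the gas phase. With the conductor-like model, acetonitrile lowers the barrier by 0.7 kcal/mol; toluene lowers it by 0.4 kcal/mol: the second counts as about the same as in the gas phase. With SMD, acetonitrile lowers the barrier by 0.2 kcal/mol; toluene leaves it unchanged to the tenth of a kcal/mol: both count as about the same as in the gas phase. The conductor-like model and SMD lie within 0.5 kcal/mol of each other in the barrier, for each solvent. By charge is meant the IAO charge. The labelled atoms are the six of the chain as drawn, C9, C2, C8, O1, C4 and C6: C6-C9 forms, O1-C8 breaks, C4-O1 and C8-C2 rise to double bonds, and C6-C4 and C2-C9 drop to single bonds. The labelled atoms bear 0.16 e more charge, whatever its sign, at the transition state than at the reactant end of the path. Take 100 steps computed alike whose labelled atoms bear over 0.10 e more charge, signs aside, at the transition state: acetonitrile in the conductor-like model lowers the barrier in 64 of them, leaves it about the same in 20 and raises it in 16; this step is among the 64 with the lower barrier; in SMD acetonitrile leaves this step's barrier about the same.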